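How close can someone get to the transition state of this step with nothing but the drawn structures in hand?

Let us start with what the forecaster could see and what it could not. It had the molecules on both sides, the bonds that change, the level of theory and the medium, while every number of the calculation stayed hidden from it. Take the same view now: `COC[NH2+:4][BH3-:6].C[C:1](CC(F)F)=[O:9]>>COC[NH:4][BH2:6].C[C@H:1](CC(F)F)[OH:9]`.

The step drawn here, read from left to right, is a transfer of two hydrogens from an amine borane to a carbonyl group.

Partner A is `[BH3-:6][NH2+:4]COC`, which bears H4, N4, H6 and B6, and partner B is `C[C:1](=[O:9])CC(F)F`, which bears C1 and O9.

Read the drawing slowly. In partner A, N4 bears H4 and a methoxymethyl group and is bonded to B6, and B6 bears H6. In partner B, C1 is double-bonded to O9 and carries a methyl group on one side and a chain ending in two fluorines on the other. Two bonds form, H4-O9 and H6-C1, and two break, H4-N4 and B6-H6. C1-O9 drops to a single bond.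

Now follow the forecaster's line of thought. The forecaster reasoned that the two hydrogens would move in one coupled event. The forecaster argued that the methoxymethyl group on nitrogen would make H4 more acidic and its transfer easier. It expected the same group to weaken the hydride character of H6 slightly. The forecaster reasoned that the two fluorines should make C1 more electrophilic, and that they should ease the hydride attack. The forecaster assumed that bringing two molecules together should add an entropic cost to the electronic barrier, and it concluded on a single figure above the separated molecules.

The geometry came from the same reasoning. The forecaster pictured H6 already well on its way to C1 and H4 still closer to N4 than to O9, and it guessed a length for each forming bond from that picture. The forecaster concluded that the transition state should be central, since the forming bonds should stand roughly midway between their reactant and product values.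

Now we can open the calculation, one item at a time. It locates a saddle point with a single imaginary frequency of 544i cm-1. In that mode, H6-C1 makes up 36% of the stretching of the four forming and breaking bonds in the imaginary mode, and H4-O9 makes up 33% of the stretching of the four forming and breaking bonds in the imaginary mode.

Begin with the bond that O9 gains. For comparison with H4-O9 measuring 0.98 Å at the product end of the path, the saddle point has H4-O9 measuring 1.38 Å at the transition state. The forecast of 1.35 Å for H4-O9 was 0.03 Å too short, which counts as a hit.

Carbon C1 gets the same treatment. Its yardstick is H6-C1 measuring 1.11 Å at the product end of the path, and the saddle point has H6-C1 measuring 1.34 Å at the transition state. The forecast of 1.45 Å for H6-C1 was 0.11 Å too long.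

The bonds that break deserve a look as well. They begin with H4-N4 measuring 1.02 Å at the reactant end of the path and B6-H6 measuring 1.23 Å. The saddle point has H4-N4 measuring 1.14 Å at the transition state and B6-H6 measuring 1.38 Å.

A convention comes into play now: the charges are IAO charges and the bond orders are of Wiberg's kind, in the IAO basis, at B3LYP-D3(BJ)/def2-SVP. How far, then, have the bonds come? H4-O9 has made 36% of its change in bond order at the transition state, and H6-C1 has made 49% of its change in bond order. On the breaking side, H4-N4 has made 30% of its change in bond order, while B6-H6 has made 52% of its change in bond order. On average the four forming and breaking bonds stand at 41% of their change in bond order. The blind forecast that the transition state would be central holds: this is a central transition state.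

Charge moves between the molecules too: partner A has given up 0.31 e of charge at the transition state, and partner B has taken up 0.31 e of charge at the transition state. Oxygen O9 has -0.43 e on O9 at the reactant end of the path, and then -0.58 e on O9 at the transition state.

That leaves the energies, and they need a convention of their own: unless something else is named, an energy here is a free energy (low modes after Grimme, 1 M) at ωB97M-V/def2-TZVP on geometries from B3LYP-D3(BJ)/def2-SVP in the gas phase and a barrier is counted from the separated molecules. Reaching the saddle-point shape has a price, and the step spends 21.5 kcal/mol of electronic energy to distort partner A into its transition-state shape at B3LYP-D3(BJ)/def2-SVP in the gas phase. It also spends 18.9 kcal/mol of electronic energy to distort partner B into its transition-state shape at B3LYP-D3(BJ)/def2-SVP in the gas phase. Against these stands an electronic interaction energy of -43.1 kcal/mol between the two distorted partners at the transition state at B3LYP-D3(BJ)/def2-SVP in the gas phase. Between the two ends of the step, the calculation arrives at a reaction energy of -18.5 kcal/mol at ωB97M-V/def2-TZVP//B3LYP-D3(BJ)/def2-SVP in the gas phase, in free energy (low modes after Grimme, 1 M), between the separate, relaxed molecules of the two sides.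

And how high is the climb itself?

The barrier in free energy (low modes after Grimme, 1 M) above the separated molecules in the gas phase, always with the saddle point and the minima on both sides as optimised at B3LYP-D3(BJ)/def2-SVP, comes to 9.8 kcal/mol at B3LYP-D3(BJ)/def2-SVP, 13.7 kcal/mol at M06-2X/6-31G(d), 8.0 kcal/mol at PBE0-D3(BJ)/def2-SVP, 15.8 kcal/mol at ωB97X-D/6-311+G(d,p) and 17.7 kcal/mol at ωB97M-V/def2-TZVP. The blind forecast of 28.0 kcal/mol for the barrier in free energy (low modes after Grimme, 1 M) above the separated molecules at ωB97M-V/def2-TZVP//B3LYP-D3(BJ)/def2-SVP in the gas phase was 10.3 kcal/mol too high.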